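How far off was the blind forecast for this step, item by item?

Let us begin with what the forecaster could see: the structures, the bonds that change, the level, the medium and what was asked. It could see no number from the calculation, so every figure it gave came from reasoning alone. Here is the step as drawn: `FC(F)(F)[C:7]([CH:2]=[C:1]=[O:8])=[O:10].CS[C:4]#[CH:6]>>CS[c:4]1[o:10][c:7](C(F)(F)F)[cH:2][c:1](=[O:8])[cH:6]1`.

As drawn, from left to right, this step is a [4+2] cycloaddition of an alpha-oxoketene with an alkyne to a 4H-pyran-4-one.

Partner A is `[O:8]=[C:1]=[CH:2][C:7](=[O:10])C(F)(F)F`, which bears C1, C2, C7, O8 and O10, and partner B is `[CH:6]#[C:4]SC`, which bears C4 and C6. Read the structures slowly before anything else. In partner A, C1 is the central ketene carbon, doubly bonded to O8 and to C2, and C7 carries O10 and the trifluoromethyl group. Partner B is a terminal alkyne: C4 bears the methylthio group and C6 bears hydrogen. The bonds that must form are O10-C4 and C1-C6. The ring of the product has six atoms.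

From these structures the forecaster reasoned that the product ring should be strongly stabilised, so that the step should be strongly exothermic and the transition state should sit early. It reasoned that the trifluoromethyl group and the ketene unit should make partner A strongly electron-poor, and that the methylthio group should push electron density onto C6. C6 was thought to be the nucleophilic end of the triple bond, while C1 was thought to be the most electrophilic site of partner A. The forecaster concluded that C1-C6 should be the leading interaction, and that O10-C4 should stay long and form largely after the saddle point. The forecaster judged that the reactive partners should pull the barrier down, and that the stiff linear alkyne should push it up.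

Now let us go through the calculation, one item at a time, beginning with the carbon-carbon contact. The optimised saddle point has C1-C6 at 2.09 Å at the transition state, beside C1-C6 at 1.46 Å at the product end of the path. The blind forecast of 2.08 Å for C1-C6 at the transition state came out 0.01 Å too short, which counts as a hit.

Next comes the carbon-oxygen contact, which stands with O10-C4 at 2.84 Å, beside O10-C4 at 1.36 Å at the product end of the path. The blind forecast of 2.62 Å for O10-C4 at the transition state came out 0.22 Å too short.

Bond orders come next, and a word on terms comes with them: by bond order is meant the Wiberg bond order in the IAO basis, by charge the IAO charge, at B3LYP-D3(BJ)/def2-SVP. The computed structure carries a bond order of 0.01 for O10-C4 at the transition state and a bond order of 0.31 for C1-C6. Put as progress, O10-C4 has made 1% of its change in bond order, and C1-C6 has made 28% of its change in bond order. On average the two forming bonds stand at 14% of their change in bond order. On the place of the saddle point along the path, the blind forecast that the transition state would be early holds: this is an early transition state. The path runs in two stages through a single transition state, with no minimum between them. As for the sequence, along the path C1-C6 changes before O10-C4.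

Let us look at the electrons next. Among the frontier orbitals of the two partners, the gap from the HOMO of partner B to the LUMO of partner A at B3LYP-D3(BJ)/def2-SVP, 3.9 eV, is smaller than the gap from the HOMO of partner A to the LUMO of partner B at B3LYP-D3(BJ)/def2-SVP, 7.8 eV. At the saddle point, partner A has taken up 0.26 e of charge at the transition state, and partner B has given up 0.26 e of charge at the transition state.

Energy is the remaining question, and it needs its convention stated: barriers are counted from the separated molecules; unless something else is named they are given in enthalpy, in the gas phase, at ωB97M-V/def2-TZVP//B3LYP-D3(BJ)/def2-SVP. The whole step comes with a reaction energy of -53.3 kcal/mol in enthalpy between the separate, relaxed molecules of the two sides at ωB97M-V/def2-TZVP//B3LYP-D3(BJ)/def2-SVP in the gas phase. Splitting the saddle point into the cost of bending the partners and the attraction between them, the 16.1 kcal/mol of electronic energy to distort partner A, the 4.2 kcal/mol of electronic energy to distort partner B and the electronic interaction energy of -18.2 kcal/mol between them add up to the barrier of 2.1 kcal/mol in electronic energy above the separated molecules at B3LYP-D3(BJ)/def2-SVP in the gas phase.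

That leaves the height of the barrier across the methods. In the calculation, keeping the structures of the saddle point and of the minima on both sides as B3LYP-D3(BJ)/def2-SVP gave them, the barrier in enthalpy above the separated molecules in the gas phase is 2.6 kcal/mol at B3LYP-D3(BJ)/def2-SVP, 7.4 kcal/mol at B3LYP/6-31G(d), 5.1 kcal/mol at B3LYP-D3(BJ)/def2-TZVP, 8.5 kcal/mol at M06-2X/6-311+G(d,p) and 10.3 kcal/mol at ωB97M-V/def2-TZVP. The blind forecast of 16.0 kcal/mol for the barrier in enthalpy above the separated molecules at ωB97M-V/def2-TZVP//B3LYP-D3(BJ)/def2-SVP in the gas phase came out 5.7 kcal/mol too high.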